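Question: how does the hydrogen on the formyl carbon of `[H]/N=C/NC=O` travel to the carbonyl oxygen, where on the path does the transition state lie, and how high is the barrier?

The labelled reactant is `[H]/N=C/N[CH:5]=[O:2]`. C5 is a formyl carbon: it carries H5, it is doubly bonded to O2, and its third neighbour is a nitrogen that bears one hydrogen. That nitrogen is joined on its other side to a carbon that is doubly bonded to a terminal nitrogen with a hydrogen of its own. In the product `[H]/N=C/[NH+]=[C-:5][OH:2]` the former H5 sits on O2, C5 is drawn with a negative formal charge, and the neighbouring nitrogen is drawn with a positive formal charge and a double bond to C5. The O2-H5 bond forms and the C5-H5 bond breaks. The reacting atoms C5, H5 and O2 make a ring of three atoms at the transition state.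

What would one expect from the structures alone? The forecaster reasoned that a strong bond from carbon to hydrogen and the pi bond of the carbonyl group would have to be given up in the same move. It reasoned that the new bond from oxygen to hydrogen would be only partly there at the saddle point, so the barrier should be costly. The forecaster thought that the nitrogen on C5 would feed its lone pair into the carbene carbon and, mistakenly, that the nitrogen beyond would extend this (the imine group in fact competes for that lone pair), yet it expected this help to leave the cost largely standing. The forecaster pictured the product as lying high above the amide, and it concluded that the transition state would resemble the product and be late. The forecaster argued that C5-H5 would have to lengthen before the hydrogen could reach the oxygen, so it expected the breaking of C5-H5 to run ahead of the making of O2-H5. It expected both changes to pass through one saddle point in one continuous stage.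

Now the path itself, from the reactant end. Two conventions apply throughout: what follows is electronic energy at B3LYP-D3(BJ)/def2-SVP in the gas phase wherever nothing else is named, with each barrier counted from the minimum at the reactant end of the path, and charges are IAO charges and bond orders are Wiberg bond orders in the IAO basis.

The thing to look at near the start of the stretch is where H5 stands between its two partners: at 12% of the stretch of the path in which the bonds change the electronic energy at B3LYP-D3(BJ)/def2-SVP in the gas phase is 73.3 kcal/mol above the minimum at the reactant end of the path, with O2-H5 at 1.34 Å (bond order 0.15), C5-H5 at 1.18 Å (0.72).

Where is the summit? The transition state lies at 30% of the stretch of the path in which the bonds change. On its position, the blind forecast that the transition state would be late does not hold: judged by how far the bond changes have come, the transition state is early.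

The climb to that summit comes out as a 77.4 kcal/mol barrier in electronic energy above the minimum at the reactant end of the path at B3LYP-D3(BJ)/def2-SVP in the gas phase. A single-point energy on the same geometries yields a 74.7 kcal/mol barrier in electronic energy above the minimum at the reactant end of the path at ωB97M-V/def2-TZVP//B3LYP-D3(BJ)/def2-SVP in the gas phase. Set against the height of the path's own summit, the blind forecast of 75.0 kcal/mol for the barrier in electronic energy above the minimum at the reactant end of the path at B3LYP-D3(BJ)/def2-SVP in the gas phase lies 2.4 kcal/mol under the calculated value.

Next comes the question of the sequence of the two bonds to H5. C5-H5 reaches half of its change at 38% of the stretch of the path in which the bonds change, and O2-H5 reaches half of its change at 44% of that stretch. The blind forecast that C5-H5 would change before O2-H5 along the path has the numbers leaning in its favour: they put C5-H5 ahead, though not by enough on every measure for a firm call.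

Concerning the number of stages, the forecast that the path would run in one stage holds: along the path the bonds change in one stage.

What remains is the product end, where the place of H5 relative to O2 and C5 is again the thing to inspect: at 98% of the stretch of the path in which the bonds change the electronic energy at B3LYP-D3(BJ)/def2-SVP in the gas phase is 48.3 kcal/mol above the minimum at the reactant end of the path, with O2-H5 at 0.98 Å (bond order 0.79), C5-H5 at 1.62 Å (0.04).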